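Which bonds change in the step `CC(=O)N(C)[C@H:1](C)[CH2:5][N+:9](C)(C)[O-:2]>>CC(=O)N(C)[C:1](C)=[CH2:5].C[N:9](C)[OH:2]`, and what does the barrier of this step say for a further step of its class? The step drawn here, read from left to right, is a Cope elimination. C1 carries four groups as drawn: a methyl group, the hydrogen H1, the nitrogen of an acetamide unit that also bears a methyl group, and the methylene carbon C5. C5 is bonded to N9, which carries two methyl groups and O2. N9 has a formal positive charge and O2 a formal negative charge, so the reactant is a neutral amine oxide, and C1 is its one stereocentre. Four bonds separate O2 from H1 along the chain O2, N9, C5, C1, H1. H1 passes from C1 to O2: H1-O2 forms and H1-C1 breaks. C5-N9 breaks, and C1-C5 rises to a double bond. One product is an enamide whose alkene carbon C1 bears the amide nitrogen and the methyl group, with C5 as its methylene end. The other product is dimethylhydroxylamine, in which N9 and O2 carry no formal charge and O2 bears the former H1. Each barrier stands above the reactant at its lowest located minimum; every structure stays as optimised in the gas phase; a solvent model changes the energy alone; barriers are told in electronic energy, at B3LYP-D3(BJ)/def2-SVP. For this step a barrier of 21.9 kcal/mol in a conductor-like polarizable continuum model of acetonitrile stands beside one of 21.1 kcal/mol in the SMD (solvation model based on density) continuum model of acetonitrile: the change of model shifts the barrier by -0.8 kcal/mol. Looking at all 64 counted steps of this class, this change of model moves the barrier by -1.2 kcal/mol in the median; -1.6 kcal/mol to -0.8 kcal/mol covers eight of ten steps; this step, itself counted, lies at the upper edge of that span. For a further step that belongs to this class, to get the barrier in the SMD model of acetonitrile, take 1.2 kcal/mol off the one in the conductor-like model of acetonitrile; the margin that goes with the estimate is 0.4 kcal/mol (so far does the span reach from its median); the margin is on the shift alone, not on how true either model is. On the present step 21.9 kcal/mol less 1.2 kcal/mol comes out at 20.7 kcal/mol, beside 21.1 kcal/mol computed in the SMD model of acetonitrile, a distance of 0.4 kcal/mol, inside the margin; without the 1.2 kcal/mol of the rule the gap is 0.8 kcal/mol. On the same geometries the more reliable ωB97M-V/def2-TZVP puts this step's gas-phase barrier 9.5 kcal/mol higher than B3LYP-D3(BJ)/def2-SVP does.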